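Question: for the step `CC[N:7]=[N+:3]=[N-:9].C[C:1]#[C:2]C1OCCO1>>CC[n:7]1[n:3][n:9][c:1](C)[c:2]1C1OCCO1`, how high is the barrier, and what does it say for a next step of the same class? The azide `CC[N:7]=[N+:3]=[N-:9]` bears an ethyl group on its terminal nitrogen N7; the central nitrogen N3 carries the formal positive charge, and the other terminal nitrogen N9 carries the formal negative charge and no substituent. The alkyne `C[C:1]#[C:2]C1OCCO1` has a methyl group on C1, and C2 is bonded to the ring carbon of a dioxolane, a ring of five atoms in which that carbon stands between two oxygen atoms. The step drawn here, read from left to right, is a 1,3-dipolar cycloaddition of an azide to an alkyne. Two bonds form, N7-C2 and N9-C1, each joining a terminal nitrogen of the azide to a carbon of the triple bond. New in the product `CC[n:7]1[n:3][n:9][c:1](C)[c:2]1C1OCCO1` is a triazole, a ring of five atoms made up of N7, N3, N9, C1 and C2: N7 now bears the ethyl group and C2, C2 the dioxolane, and C1 the methyl group and N9. The azide bonds N7-N3 and N3-N9 and the former triple bond C2-C1 stand as ring bonds, and the drawing of the product has no formal charges. Counted from the complex of the two partners: electronic energies, gas phase, geometries from B3LYP-D3(BJ)/def2-SVP throughout. The barrier of this step: 21.5 kcal/mol at B3LYP/def2-SVP; 19.6 kcal/mol at B3LYP-D3(BJ)/def2-SVP; the move, -1.9 kcal/mol. The moves of 93 steps computed alike in its class have the median -1.0 kcal/mol; the middle eight tenths reach from -1.9 kcal/mol to +0.4 kcal/mol: this step lies at the lower edge of that span. A median move of -1.0 kcal/mol is less than the scatter around it: the allowance counts for more than the median; take what B3LYP/def2-SVP gives for the barrier of a next step computed alike, add the class's median, and the result estimates the B3LYP-D3(BJ)/def2-SVP barrier within an allowance of 1.4 kcal/mol: in eight of ten cases or more a counted step stayed within the allowance. Before anything is added, this step's two barriers stand 1.9 kcal/mol apart; counting the median in, the sum is 20.5 kcal/mol, the distance 0.9 kcal/mol: within the allowance. This step is not among the 93 steps counted.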